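Start with what is drawn. The cyanomethyl member is `N#CC[N:2]=[N+:8]=[N-:1].C[C:9]#[C:6]c1ccccn1>>C[c:9]1[n:1][n:8][n:2](CC#N)[c:6]1-c1ccccn1`, and the 4-fluorophenyl member is `Fc1ccc([N:2]=[N+:8]=[N-:1])cc1.C[C:9]#[C:6]c1ccccn1>>C[c:9]1[n:1][n:8][n:2](-c2ccc(F)cc2)[c:6]1-c1ccccn1`. The alkyne `C[C:9]#[C:6]c1ccccn1` is common to both: C6 carries the pyridyl ring and C9 carries the methyl group. The azide differs in one place only. N2 carries either a methylene with a cyano group on it or a benzene ring with a fluorine para to the nitrogen. Two bonds form, N2-C6 and N1-C9. The product has a five-membered ring of three nitrogens and two carbons. Note for later: the varied group is not a remote spectator, it stands directly on an atom that gains a bond.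

A blind forecaster reasoned that the cyano group would pull on the azide through the saturated carbon. It reasoned that this pull would make N1 a good partner for C9 and that the compact arm would leave room beside the pyridyl ring on C6. The forecaster expected the 4-fluorophenyl ring to lose some conjugation with N2 as the azide bends and to sit close to the pyridyl ring. The para fluorine should do little to make up for that. The forecaster concluded that the cyanomethyl member would have the lower barrier, and it guessed the size of the gap as well.

What follows is electronic energy at ωB97M-V/def2-TZVP on geometries from B3LYP-D3(BJ)/def2-SVP in the gas phase, with each barrier counted from the separated molecules, wherever nothing else is named. On the order of the two members, the blind forecast that the cyanomethyl member would have the lower barrier holds: the barrier in electronic energy above the separated molecules at ωB97M-V/def2-TZVP//B3LYP-D3(BJ)/def2-SVP in the gas phase for the 4-fluorophenyl member, 19.0 kcal/mol, is higher than that for the cyanomethyl member, 16.8 kcal/mol. The barrier in electronic energy above the separated molecules at ωB97M-V/def2-TZVP//B3LYP-D3(BJ)/def2-SVP in the gas phase of the 4-fluorophenyl member lies 2.2 kcal/mol above that of the cyanomethyl member. Now the size of that gap: the blind forecast of 1.5 kcal/mol for the gap by which the cyanomethyl member would lie below the other, both barriers taken in electronic energy above the separated molecules at ωB97M-V/def2-TZVP//B3LYP-D3(BJ)/def2-SVP in the gas phase, came out 0.7 kcal/mol too small, which counts as a hit.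

Next, the transition states, one member beside the other. By bond order is meant the Wiberg bond order in the IAO basis, at B3LYP-D3(BJ)/def2-SVP. The varied group stands on N2. The bond to ask about next is N2-C6, and then N1-C9. The two members are about the same in the mean share of their change in bond order that the two forming bonds have made, the share of its change in bond order that N2-C6 has made and the share of its change in bond order that N1-C9 has made, all at the transition state. Looking inside the cyanomethyl member alone, at the transition state of the cyanomethyl member, N2-C6 and N1-C9 are about equally far along. For the position on the path, the transition state is early in both members. How evenly do the two bonds change in each member? In the calculation, the synchronicity at the transition state of the cyanomethyl member, 1.00, is larger than that at the transition state of the 4-fluorophenyl member, 0.84.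

Then the end of the step, with the ring closed. Here the reaction energy in electronic energy between the separate, relaxed molecules of the two sides at ωB97M-V/def2-TZVP//B3LYP-D3(BJ)/def2-SVP in the gas phase for the 4-fluorophenyl member, -71.4 kcal/mol, is higher than that for the cyanomethyl member, -76.9 kcal/mol.

The level that supplied the geometries comes last: the barrier in electronic energy above the separated molecules at B3LYP-D3(BJ)/def2-SVP in the gas phase for the cyanomethyl member, 10.2 kcal/mol, is lower than that for the 4-fluorophenyl member, 13.2 kcal/mol.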